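In the reactant `CC(=O)N(C)[C:6]1=[C:9](C)[CH2:3][N:1]=[N:7][CH2:4]1`, the six-membered ring holds the double bond between N1 and N7, and each nitrogen is bonded to a methylene carbon, N1 to C3 and N7 to C4. The substituents stand one atom further along the ring: C6 carries an acetylated methylamino group, C9 carries a methyl group, and C6 and C9 share the ring double bond. The step as drawn is `CC(=O)N(C)[C:6]1=[C:9](C)[CH2:3][N:1]=[N:7][CH2:4]1>>CC(=O)N(C)[C:6]([C:9](C)=[CH2:3])=[CH2:4].[N:1]#[N:7]`. As drawn, from left to right, this step is a retro-Diels-Alder loss of dinitrogen from a 3,6-dihydropyridazine to a diene. Of the drawn bonds, C3-N1 and C4-N7 break, C3-C9 and C6-C4 rise to double bonds, C9-C6 drops to a single bond, and N7-N1 rises to a triple bond.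

The forecaster pictured six electrons moving in a cyclic array, which should keep the barrier from being forbidding. It expected the acetylated amino group to help the transition state slightly as a weak donor, and the methyl group should be nearly neutral. The favourable energy balance was also expected to bring the barrier below that of an all-carbon case. The forecaster reasoned that the triple bond of dinitrogen was stronger than the bonds it replaced and that the diene gained conjugation, so the step should release a great deal of energy.

How high is the barrier, then? Throughout what comes next, energies are given in electronic energy at ωB97M-V/def2-TZVP//B3LYP-D3(BJ)/def2-SVP in the gas phase, unless something else is named, and a barrier is counted from the reactant at its lowest located minimum. The calculation finds a barrier of 14.3 kcal/mol in electronic energy above the reactant at its lowest located minimum at ωB97M-V/def2-TZVP//B3LYP-D3(BJ)/def2-SVP in the gas phase. The blind forecast of 29.0 kcal/mol for the barrier in electronic energy above the reactant at its lowest located minimum at ωB97M-V/def2-TZVP//B3LYP-D3(BJ)/def2-SVP in the gas phase was 14.7 kcal/mol too high.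

The same saddle point can be quoted in other kinds of energy. Zero-point energy comes first, with a barrier of 12.4 kcal/mol in electronic energy with zero-point energy above the reactant at its lowest located minimum at ωB97M-V/def2-TZVP//B3LYP-D3(BJ)/def2-SVP in the gas phase. Enthalpy is next, at a barrier of 12.6 kcal/mol in enthalpy above the reactant at its lowest located minimum at ωB97M-V/def2-TZVP//B3LYP-D3(BJ)/def2-SVP in the gas phase. The free energy of activation is the difference in Gibbs energy between the saddle point and the reactant, the quantity that enters the rate constant of a step through an exponential. In the harmonic treatment the step has a barrier of 12.3 kcal/mol in free energy (harmonic, 1 atm) above the reactant at its lowest located minimum at ωB97M-V/def2-TZVP//B3LYP-D3(BJ)/def2-SVP in the gas phase. A change of standard state gives a barrier of 12.3 kcal/mol in free energy (harmonic, 1 M) above the reactant at its lowest located minimum at ωB97M-V/def2-TZVP//B3LYP-D3(BJ)/def2-SVP in the gas phase. Treating the low modes after Grimme gives a barrier of 12.2 kcal/mol in free energy (low modes after Grimme, 1 atm) above the reactant at its lowest located minimum at ωB97M-V/def2-TZVP//B3LYP-D3(BJ)/def2-SVP in the gas phase. At the other standard state, that treatment gives a barrier of 12.2 kcal/mol in free energy (low modes after Grimme, 1 M) above the reactant at its lowest located minimum at ωB97M-V/def2-TZVP//B3LYP-D3(BJ)/def2-SVP in the gas phase.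

The minimum at the reactant end of the path is a starting point of its own. Here the step has a barrier of 14.3 kcal/mol in electronic energy above the minimum at the reactant end of the path at ωB97M-V/def2-TZVP//B3LYP-D3(BJ)/def2-SVP in the gas phase.

The step leads to the diene `C=C(C)C(=C)N(C)C(C)=O` and dinitrogen `N#N`. The path ends with a -29.4 kcal/mol reaction energy in electronic energy between the minima at the two ends of the path at B3LYP-D3(BJ)/def2-SVP in the gas phase. Next comes a -34.9 kcal/mol reaction energy in electronic energy between the minima at the two ends of the path at ωB97M-V/def2-TZVP//B3LYP-D3(BJ)/def2-SVP in the gas phase. The separated products give a -35.8 kcal/mol reaction energy in electronic energy between the separate, relaxed molecules of the two sides at ωB97M-V/def2-TZVP//B3LYP-D3(BJ)/def2-SVP in the gas phase. The blind forecast of -50.0 kcal/mol for the reaction energy in electronic energy between the separate, relaxed molecules of the two sides at ωB97M-V/def2-TZVP//B3LYP-D3(BJ)/def2-SVP in the gas phase was 14.2 kcal/mol too low.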